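What sits on the reacting atoms in `C[CH2:4][c:9]1[n:6][o:5][c:2](=O)[o:7]1>>C[CH2:4][N:6]=[C:9]=[O:7].O=[C:2]=[O:5]`? C9 carries an ethyl group, attached through its methylene carbon C4. C2 carries a carbonyl oxygen outside the ring. N6 carries no substituent, and its two neighbours are C9 and O5. O5 links N6 to C2, and O7 links C2 to C9.

What ring do these atoms make? Going round from C9 through N6, O5, C2 and O7 and back to C9 gives a five-membered ring as drawn. C2 stands between the two ring oxygens, and the ethyl group is the one carbon substituent on the ring. The drawn reactant bears no formal charge, and neither do the drawn products.

Where does each atom end up? On the right of the arrow, C2 and O5 stand with the carbonyl oxygen in carbon dioxide. C4, N6, C9 and O7 stand in ethyl isocyanate, where the chain runs from the ethyl group through N6 and C9 to O7. The ring is gone, and the ethyl group now sits on N6.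

Which bonds have to change for that? The ethyl group changes its anchor: C4-N6 forms and C4-C9 breaks. The ring falls into two pieces: N6-O5 breaks and C2-O7 breaks. So three bonds break and one forms. Two of the remaining ring bonds take up the slack: C9-O7 rises to a double bond, and O5-C2 rises to a double bond.

How many steps does this take? All these changes belong to one step, with one saddle point between the reactant and the two products.

How high is that saddle point?

Energies are electronic, at B3LYP-D3(BJ)/def2-SVP; the barrier is counted from the minimum at the reactant end of the path; each number in a solvent rests on single points at the gas-phase geometries and is set against the gas phase; 0.5 kcal/mol or less counts as about the same.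

The calculation gives the step a barrier of 38.5 kcal/mol in the gas phase.

In acetonitrile the conductor-like model raises the barrier by 1.0 kcal/mol and SMD raises it by 1.1 kcal/mol.

In toluene the conductor-like model raises the barrier by 0.6 kcal/mol and SMD raises it by 0.6 kcal/mol.

Between the two solvents in the conductor-like model the barrier differs by 0.4 kcal/mol, which counts as about the same.

The charges are IAO charges.

The labelled atoms are, as drawn, the methylene carbon C4, the ring carbons C2 and C9, the ring oxygens O5 and O7 and the ring nitrogen N6, and at them C4-N6 forms, C4-C9, N6-O5 and C2-O7 break, and C9-O7 and O5-C2 rise to double bonds.

At the transition state the labelled atoms bear 0.34 e more charge, signs aside, than at the reactant end of the path.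

Of every 100 of the 2,962 steps computed alike whose labelled atoms bear over 0.10 e more charge, signs aside, at the transition state, acetonitrile in the conductor-like model lowers the barrier in 71, leaves it about the same in 20 and raises it in 9: this step is one of the 9 with the higher barrier; in SMD acetonitrile raises this step's barrier.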